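Methyl and hydroxyl groups sit on the ring carbons of the pyrrole `C[c:1]1[c:9](O)[c:2](C)[nH][c:4]1O`, and the step as drawn leads to `C[C:1]1=[C:9](O)[C:2]2(C)N[C:4]12O`. A carbon-carbon bond forms, an aromatic carbon-carbon bond becomes a double bond, two aromatic carbon-carbon bonds become single bonds and two aromatic carbon-nitrogen bonds become single bonds: this pattern the step shares with the other members of its class, steps that start from one molecule, all from two public data sets, all recomputed at one level. Of a structure only the changing bonds, and which of them have an atom in common, decide on membership; 9 non-hydrogen atoms is the largest member's size. Round the five-membered ring of the reactant, C1 carries a methyl group, C9 a hydroxyl group, C2 a methyl group and C4 a hydroxyl group, and the ring nitrogen, which carries a hydrogen, lies between C2 and C4. C9 lies between C1 and C2, and C1 is joined to C4. The new bond C4-C2 forms across the ring, between the two carbons attached to the nitrogen. C4-C1 drops to a single bond, C9-C2 drops to a single bond, and C9-C1 rises to a double bond. The product has two rings sharing the new bond: a three-membered ring of C2, the nitrogen and C4, and a four-membered ring of C1, C9, C2 and C4. C2 now bears the methyl group, C9, the nitrogen and C4; C4 bears the hydroxyl group, C1, the nitrogen and C2. C1 and C9, joined by the double bond, bear the methyl and the hydroxyl group respectively. The two barriers are taken from the minimum at the reactant end of the path; one level serves throughout, B3LYP-D3(BJ)/def2-SVP in the gas phase, for geometries and harmonic frequencies too; in this class one molecule passes through the saddle point. The energy that vibrations keep at absolute zero, the zero-point energy, differs between starting point and saddle point: that difference is added to the electronic barrier. With zero-point energy the barrier of this step reads 83.9 kcal/mol, in electronic energy 85.1 kcal/mol: they differ by the correction, -1.2 kcal/mol. The class is counted over 58 steps: their median correction is -2.4 kcal/mol, and four in five of them fall between -2.9 kcal/mol and -1.6 kcal/mol; the step told here lies over that range. On a further step of the class take 2.4 kcal/mol off the electronic barrier and keep a margin of 0.8 kcal/mol: that held in at least four of five counted steps. Here: 85.1 kcal/mol less 2.4 kcal/mol leaves 82.7 kcal/mol, against 83.9 kcal/mol computed: 1.2 kcal/mol apart, outside the margin.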